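`C[N-:4][N+:5]#[C:7]C(F)(F)F.CO[C:8](C)=[CH2:6]`

The ring of atoms in which the bonds change runs N4, N5, C7, C6, C8 and back to N4, in the reaction as drawn: `C[N-:4][N+:5]#[C:7]C(F)(F)F.CO[C:8](C)=[CH2:6]>>CO[C@:8]1(C)[N:4](C)[N:5]=[C:7](C(F)(F)F)[CH2:6]1`. As drawn, from left to right, this step is a 1,3-dipolar cycloaddition of a nitrile imine to an alkene. Two molecules stand on the left. One of them, `C[N-:4][N+:5]#[C:7]C(F)(F)F`, is the nitrile imine, with N4, N5 and C7 as a chain of three atoms: N4 carries a methyl group and the formal negative charge, N5 carries the formal positive charge and is joined to C7 by a triple bond, and C7 carries a trifluoromethyl group. The other, `[CH2:6]=[C:8](C)OC`, is the alkene, with C6 as its methylene end and C8 as the inner carbon, which carries a methoxy group and a methyl group. One molecule stands on the right, `CO[C@@:8]1(C)[CH2:6][C:7](C(F)(F)F)=[N:5][N:4]1C`, a closed ring with its two nitrogens side by side. Two bonds are new in it: C7-C6 joins the carbon bearing the trifluoromethyl group to the methylene end of the alkene, and N4-C8 joins the methylated nitrogen to the carbon bearing the methoxy group. C6-C8 drops to a single bond, and C7-N5, triple on the left, is drawn double on the right. The formal charges on N4 and N5 are gone from the drawing. C8 is a stereocentre in the product, drawn as one of its two mirror forms. Each reaction energy is the difference between the separate, relaxed molecules of the two sides: what the product side has, less what the reactant side has; the class is one in which two molecules become one; energies, geometries and harmonic frequencies alike come from B3LYP-D3(BJ)/def2-SVP, gas phase. For this step the calculation gives a reaction energy of -70.1 kcal/mol in electronic energy and of -65.7 kcal/mol with zero-point energy: its correction is +4.4 kcal/mol. The correction is a change in zero-point energy, the energy that every vibration keeps even at absolute zero: one molecule made from two has more vibrations than the two had together. Over all 22,029 computed steps in which two molecules become one, whatever their class, none larger than 28 non-hydrogen atoms, +4.5 kcal/mol is the median correction, and from +3.4 kcal/mol to +5.6 kcal/mol lie four in five; so a step of no known class is estimated by its electronic reaction energy plus 4.5 kcal/mol, with 1.1 kcal/mol as the margin. That margin comes from the classes counted, most of them cycloadditions, and holds less often outside them. Within the class, over 324 counted steps, the correction has its median at +5.7 kcal/mol; +4.5 kcal/mol to +6.3 kcal/mol holds four of five; this step lies under that range. To estimate the reaction energy with zero-point energy of a further step of this class, add 5.7 kcal/mol to its electronic reaction energy and allow 1.2 kcal/mol (how far that range reaches from its median); a margin here is on the correction alone, not on the reaction energy's own accuracy. Worked on this step, the rule by the count of molecules gives -65.6 kcal/mol; computed: -65.7 kcal/mol; 0.1 kcal/mol apart, inside the count's margin of 1.1 kcal/mol. With the class known, -70.1 kcal/mol plus 5.7 kcal/mol comes to -64.4 kcal/mol, which leaves 1.3 kcal/mol to the computed -65.7 kcal/mol, outside the class's margin of 1.2 kcal/mol; on this step the rule by the count of molecules is the closer of the two.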